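Notes to self on the allyl vinyl ether with the trimethylsilyl group. Start with what the two paths share, which is nearly everything. Both begin from `C[Si](C)(C)/[CH:4]=[CH:3]/[O:1][CH2:2][CH:6]=[CH2:9]`. In both, the same two bonds are the ones that matter as drawn: C4-C9 forms, joining the silyl-bearing carbon to the terminal methylene of the allyl part, and O1-C2 breaks, cutting the ether oxygen loose from its allylic methylene. Around these, C3-O1 rises to a double bond and becomes the aldehyde, C2-C6 rises to a double bond and becomes the new terminal alkene, C4-C3 drops to a single bond, and C6-C9 drops to a single bond. The six reacting atoms O1, C2, C6, C9, C4 and C3 form a ring of six atoms at the transition state on either path. Whole reaction, chair version: `C[Si](C)(C)/[CH:4]=[CH:3]/[O:1][CH2:2][CH:6]=[CH2:9]>>C[Si](C)(C)[C@@H:4]([CH2:9][CH:6]=[CH2:2])[CH:3]=[O:1]`.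

Where is the fork, then? It lies in the shape of that six-membered ring, chair or boat. On either path C4 becomes a stereocentre bearing the silyl group, the aldehyde carbon and the allyl chain. As drawn, the chair path ends at `C=CC[C@@H](C=O)[Si](C)(C)C`, the boat path at `C=CC[C@H](C=O)[Si](C)(C)C`. These are mirror images, and since the reactant is achiral, each path gives both. Questions to carry through: how far has each of the two key bonds come at each saddle point, how evenly do the six bonds change, and how high is each barrier from the common reactant?

One definition to fix for the rest of the notes: by bond order is meant the Wiberg bond order in the IAO basis, at B3LYP-D3(BJ)/def2-SVP.

Chair path. Which of C4-C9 and O1-C2 has made the greater share of its change? In the calculation, at the chair transition state, O1-C2 is further along than C4-C9, and O1-C2 stands at 55% of its change in bond order at the chair transition state. As a measure of how evenly the six bonds move, the optimised structure shows a synchronicity of 0.72 at the chair transition state.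

Boat path, same questions. Here too O1-C2 is further along than C4-C9 at the boat transition state, and O1-C2 stands at 60% of its change in bond order at the boat transition state.

What does not tell the two saddle points apart: the two paths are about the same in the mean share of their change in bond order that the two forming and breaking bonds have made and the share of its change in bond order that C4-C9 has made, all at the transition state. As for their place along the way from reactant to product, the transition state is central in both paths. What does tell them apart is the evenness of the bond changes: the synchronicity at the boat transition state, 0.65, is smaller than that at the chair transition state, 0.72.

Now the energies. Convention for everything below: barriers are counted from the reactant at its lowest located minimum; unless something else is named they are given in electronic energy, in the gas phase, at ωB97M-V/def2-TZVP//B3LYP-D3(BJ)/def2-SVP.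

Does the product side separate the paths? The two aldehydes are enantiomers, and the computed result is that the reaction energy in electronic energy between the separate, relaxed molecules of the two sides at ωB97M-V/def2-TZVP//B3LYP-D3(BJ)/def2-SVP in the gas phase on the boat path, -16.3 kcal/mol, and that on the chair path, -15.8 kcal/mol, are about the same. The small gap can only come from the conformers computed.

On to the barriers, both counted from the same reactant. With the chair and boat saddle points compared directly, going from the boat path to the chair path lowers the barrier in electronic energy above the reactant at its lowest located minimum at ωB97M-V/def2-TZVP//B3LYP-D3(BJ)/def2-SVP in the gas phase by 4.6 kcal/mol, from 38.5 kcal/mol to 33.9 kcal/mol. The verdict to remember: the chair path is favoured over the boat path, of the paths computed.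

Last check, for later use: what does the comparison look like with the energies taken at the level of the geometries themselves? There the barrier in electronic energy above the reactant at its lowest located minimum at B3LYP-D3(BJ)/def2-SVP in the gas phase on the chair path, 28.3 kcal/mol, is lower than that on the boat path, 31.7 kcal/mol.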